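`COC(=O)[CH:5]=[N+:3]=[N-:7].C[C:8]([N+](=O)[O-])=[CH2:1]`

The ring in which the bonds change has five atoms, and going round it they are C5, N3, N7, C1 and C8. Three of them come from methyl diazoacetate, `COC(=O)[CH:5]=[N+:3]=[N-:7]`. C5 is the diazo carbon, N3 is the middle nitrogen with the formal plus charge, and N7 is the end nitrogen with the formal minus charge. The other two come from the nitroalkene `C[C:8]([N+](=O)[O-])=[CH2:1]`, where C1 is the bare methylene end and C8 is the substituted carbon of the double bond.

Now look at what hangs on those atoms. C5 carries one hydrogen and the methyl ester group. C8 carries a methyl group and a nitro group. C1 carries two hydrogens, and the two nitrogens carry nothing. So the ring atoms that will become neighbours, C5 and C8, are the ones with all the substituents.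

Two new bonds make the ring. C5-C8 forms between the diazo carbon and the substituted alkene carbon, and N7-C1 forms between the end nitrogen and the methylene carbon. In the same step, C5-N3 drops to a single bond and C8-C1 drops to a single bond. The two nitrogens are drawn with a double bond between them on both sides of the arrow, and their formal charges are gone in the product.

The product is `COC(=O)[C@@H:5]1[N:3]=[N:7][CH2:1][C@@:8]1(C)[N+](=O)[O-]`, a five-membered pyrazoline ring. Every atom of both starting molecules stays in it. The ester group and its hydrogen stay on C5, which sits between N3 and C8. The methyl and nitro groups stay on C8, now a carbon with four groups other than hydrogen, and C1 is a ring methylene between C8 and N7. The drawing fixes one configuration at C5 and one at C8.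

A card of this reaction's class is counted over 55 reactions that we have computed ourselves, each with a path that joins its two ends; each is, as drawn, a 1,3-dipolar cycloaddition of a diazo compound to an alkene; all of them are computed here along the path that bonds the substituted carbon of the alkene to the carbon end of the dipole, pair a diazo compound with a 1,1-disubstituted alkene, and vary in the group on the diazo carbon and in the second group on the carbon that bears a methyl group. Energies are electronic energies at ωB97M-V/def2-TZVP//B3LYP-D3(BJ)/def2-SVP in the gas phase; a barrier counts from the separated molecules. Eight of ten barriers of the card lie between 13.5 kcal/mol and 24.3 kcal/mol; the median is 18.8 kcal/mol. As an estimate for a member left out, the median of the others has a mean absolute error of 3.3 kcal/mol; for 47% of the members it lies within two kcal/mol. Left out in its turn, this reaction is given 19.0 kcal/mol. Its calculated barrier is 17.0 kcal/mol. Among the card's barriers this one lies inside the span that holds eight of ten. At 2.0 kcal/mol too high, the estimate's miss is smaller than the card's mean error of 3.3 kcal/mol. At the saddle point, for C5-C8 eight of ten of the card's reactions have 2.23 Å to 2.31 Å, the card estimates 2.27 Å, and the calculation gives 2.25 Å; for N7-C1 eight of ten of the card's reactions have 2.04 Å to 2.27 Å, the card estimates 2.13 Å, and the calculation gives 2.05 Å. As judged by how far its bonds have changed, the saddle point is early.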